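Two molecules of acetic acid, `CC(=O)O`, meet in this case, and the labelled reaction is `C[C:4](O)=[O:3].C[C:7](O)=[O:2]>>C[C:4]1(O)[O:3][C:7](C)(O)[O:2]1`. Each reacting carbon, C4 in one molecule and C7 in the other, carries a methyl group, a hydroxyl group and a doubly bonded oxygen: O3 on C4, O2 on C7. In the product `C[C:4]1(O)[O:3][C:7](C)(O)[O:2]1` the four labelled atoms make up a ring of four atoms in which carbon and oxygen alternate. C4-O2 forms and O3-C7 forms. C4-O3 drops to a single bond, and C7-O2 drops to a single bond. Methyl and hydroxyl groups remain on their carbons throughout.

What would one expect from these drawings alone? The forecaster reasoned that joining two carbon-oxygen double bonds thermally has no helpful orbital match, so that the electronic reorganisation should be costly. It reasoned further that the two acids should hold each other firmly in their complex, and that this complex would have to be largely taken apart on the way to the ring. The forecaster judged that the hydroxyl groups would make the carbonyl carbons poorer targets for attack, and that the methyl groups would give no help. On all this the forecaster expected a very high barrier. The forecaster thought the small ring with its oxygen-laden carbons should lie well above the reactants in energy, so that the transition state would be late and product-like. The forecaster argued that the two partners and the two new bonds are related by symmetry, so that both bonds should change in step. It expected no intermediate and no second stage.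

Two conventions are needed to follow the path. On the energies, barriers are counted from the complex of the two partners; unless something else is named they are given in electronic energy, in the gas phase, at B3LYP-D3(BJ)/def2-SVP. On the bonds, by bond order is meant the Wiberg bond order in the IAO basis.

The place to look is the pair of new carbon-oxygen contacts across the ring of four atoms at the top of the path. The calculation finds that 50% into the stretch of the path in which the bonds change, the electronic energy at B3LYP-D3(BJ)/def2-SVP in the gas phase stands at 50.7 kcal/mol above the complex of the two partners; C4-O2 is 1.82 Å long (bond order 0.40), O3-C7 is 1.82 Å long (0.40). For the reaction the calculation gives a barrier of 50.7 kcal/mol in electronic energy above the complex of the two partners at B3LYP-D3(BJ)/def2-SVP in the gas phase. Beside it, on the same geometries, the calculation gives a barrier of 48.6 kcal/mol in electronic energy above the complex of the two partners at ωB97M-V/def2-TZVP//B3LYP-D3(BJ)/def2-SVP in the gas phase. On the height, the blind forecast of 52.0 kcal/mol for the barrier in electronic energy above the complex of the two partners at B3LYP-D3(BJ)/def2-SVP in the gas phase came out 1.3 kcal/mol too high, which counts as a hit.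

Where on the path does the saddle point stand? On this question, the blind forecast that the transition state would be late does not hold: judged by how far the bond changes have come, the transition state is central.

What remains to be looked at is the ring close to the product end, again through the two new bonds and the energy that goes with them. According to the calculation, 94% into the stretch of the path in which the bonds change, the electronic energy at B3LYP-D3(BJ)/def2-SVP in the gas phase stands at 32.0 kcal/mol above the complex of the two partners; C4-O2 is 1.51 Å long (bond order 0.82), O3-C7 is 1.51 Å long (0.82).

Do the two bonds go as a pair or in turn? On the sequence, the blind forecast that the two bonds would change together along the path holds: along the path C4-O2 and O3-C7 change together. On the shape of the path, the forecast that the path would run in one stage holds: the path has a single stage.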